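Look at `C=[CH:4][O:8][NH:9]N>>C=[CH:4][N@@H+:9](N)[O-:8]`: N9-C4 has to form and C4-O8 has to break. In this step, as in every member of its class, a carbon-nitrogen bond forms and a carbon-oxygen bond breaks; the members are steps that start from one molecule, all from two public data sets and recomputed here. The class takes in which changing bonds share an atom and leaves out all else in a structure; in size the members go up to 10 non-hydrogen atoms.

Now read the drawing with me. What is the starting molecule? You have an open chain of five non-hydrogen atoms: a methylene end, double-bonded to C4, then O8, then N9, then a terminal amino group. What sits on each reacting atom? C4 carries one hydrogen, and its two other partners are the methylene carbon and O8, which makes it the inner carbon of a vinyl group. O8 has two single bonds, one to C4 and one to N9, and it carries no hydrogen. N9 carries one hydrogen, and its other partners are O8 and the amino nitrogen. You will find no formal charge anywhere on this side of the arrow.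

Which atom do the two changing bonds share? You can read that off the labels: it is C4, the carbon that has oxygen as its partner on the left and nitrogen on the right.

What is new in the product? N9 now bears four different substituents and a formal positive charge, and the drawing fixes its configuration. O8, with N9 as its one remaining partner, bears a formal negative charge.

B3LYP-D3(BJ)/def2-SVP for energies, geometries and harmonic frequencies alike, an ideal gas at 298.15 K and 1 atm; in this class one molecule passes through the saddle point, and barriers count from the minimum at the reactant end of the path. Zero-point energy, thermal enthalpy and entropy all change on the way up; the first two changes, and minus the temperature times the third, make the electronic barrier a free energy of activation. This step's barrier: 59.6 kcal/mol in electronic energy, 58.2 kcal/mol in free energy; the correction is -1.4 kcal/mol. 111 of this class's steps give a median correction of -1.6 kcal/mol; their middle four fifths span -2.4 kcal/mol to -0.5 kcal/mol; the step told here lies inside that range. An estimate for a further step of the class: its electronic barrier with 1.6 kcal/mol taken off, give or take 1.1 kcal/mol; at least four counted steps in five bear that out. What the median correction gives here, 58.0 kcal/mol, misses the computed 58.2 kcal/mol by 0.2 kcal/mol: inside the margin.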